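`CC[C:6]#[N+:9][CH2-:1].C[Se][CH:3]=[CH2:2]`

Question: what does putting a methylseleno group in place of an allyl group on C3 do to the barrier and the transition state of this cycloaddition of a nitrile ylide to a terminal alkene?

The methylseleno member is drawn as `CC[C:6]#[N+:9][CH2-:1].C[Se][CH:3]=[CH2:2]>>CC[C:6]1=[N:9][CH2:1][CH2:2][C@@H:3]1[Se]C`, and the allyl member as `CC[C:6]#[N+:9][CH2-:1].C=CC[CH:3]=[CH2:2]>>C=CC[C@@H:3]1[C:6](CC)=[N:9][CH2:1][CH2:2]1`. In both, the methylene end C1 of the ylide meets the methylene end C2 of the alkene, and C6, which bears the ethyl group, meets C3. Two bonds form, C1-C2 and C6-C3, while C3-C2 drops to a single bond. The drawn product holds a five-membered ring with a carbon-nitrogen double bond.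

The group that varies sits directly on C3, an atom that gains a bond. In one member C3 carries selenium, which bears a methyl group. In the other a methylene stands between C3 and a second double bond.

The forecaster reasoned that the ylide would be the nucleophilic partner and that the barrier would depend mainly on how well the alkene accepts electron density. The forecaster expected the alkyl chain to act as a weak donor and to leave the double bond unpolarized. Selenium should donate only weakly through its lone pair and should lower the acceptor level of the alkene with its low-lying empty orbitals. The forecaster concluded that the methylseleno member would have the lower barrier, and it guessed a size for the gap.

The setting, unless another is named: electronic energy, ωB97M-V/def2-TZVP//B3LYP-D3(BJ)/def2-SVP, the gas phase, with a barrier measured from the separated molecules. The blind forecast that the methylseleno member would have the lower barrier holds: the barrier in electronic energy above the separated molecules at ωB97M-V/def2-TZVP//B3LYP-D3(BJ)/def2-SVP in the gas phase for the methylseleno member, 4.1 kcal/mol, is lower than that for the allyl member, 5.5 kcal/mol. As for the margin, the blind forecast of 2.0 kcal/mol for the gap by which the methylseleno member would lie below the other, both barriers taken in electronic energy above the separated molecules at ωB97M-V/def2-TZVP//B3LYP-D3(BJ)/def2-SVP in the gas phase, came out 0.6 kcal/mol too large, which counts as a hit. In the calculation, the barrier in electronic energy above the separated molecules at ωB97M-V/def2-TZVP//B3LYP-D3(BJ)/def2-SVP in the gas phase of the allyl member lies 1.4 kcal/mol above that of the methylseleno member.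

Now the transition states. The group stands on C3, and the bonds to ask about are C6-C3 and then C1-C2. By bond order is meant the Wiberg bond order in the IAO basis, at B3LYP-D3(BJ)/def2-SVP. At the transition state of the methylseleno member, C1-C2 and C6-C3 are about equally far along, and C1-C2 and C6-C3 are about equally far along at the transition state of the allyl member. The two members are about the same in the mean share of their change in bond order that the two forming bonds have made, the share of its change in bond order that C6-C3 has made and the share of its change in bond order that C1-C2 has made, all at the transition state. For how evenly the two bonds change, the synchronicity at the transition state of the methylseleno member, 0.91, is smaller than that at the transition state of the allyl member, 0.98. On the place along the path, the transition state is early in both members.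

The step ends in the ring, and the reaction energy in electronic energy between the separate, relaxed molecules of the two sides at ωB97M-V/def2-TZVP//B3LYP-D3(BJ)/def2-SVP in the gas phase for the methylseleno member, -79.5 kcal/mol, and that for the allyl member, -78.8 kcal/mol, are about the same. For the method that supplied the geometries, the barrier in electronic energy above the separated molecules at B3LYP-D3(BJ)/def2-SVP in the gas phase for the methylseleno member, 1.8 kcal/mol, and that for the allyl member, 2.5 kcal/mol, are about the same.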